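On seeing the two structures, the forecaster thought of a dipole adding across an alkene double bond to close a five-membered ring. The structures as drawn are `C[N-:2][N+:4]#[C:8]C(F)(F)F` and `C/[CH:1]=[CH:7]/C`, and the product is `C[C@@H:1]1[C:8](C(F)(F)F)=[N:4][N:2](C)[C@H:7]1C`. To fix names, partner A is `C[N-:2][N+:4]#[C:8]C(F)(F)F`, which bears N2, N4 and C8, and partner B is `C/[CH:1]=[CH:7]/C`, which bears C1 and C7. In the drawn reaction C8-C1 forms and N2-C7 forms, C1-C7 drops to a single bond, N4-C8 drops from a triple to a double bond, and the ring of the product holds two nitrogen and three carbon atoms. C8 bears the trifluoromethyl group, N2 bears a methyl group, and C1 and C7 bear a methyl group each.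

The forecaster reasoned that the trifluoromethyl group would pull the orbitals of the dipole down, so that the filled orbital of the alkene should donate into the empty orbital of the dipole. It reasoned that C8 should therefore be the electrophilic end of the dipole. The carbon-carbon contact was expected to be the tighter of the two at the saddle point, and the nitrogen-carbon contact was expected to be the looser. The forecaster judged the alkene to be only weakly activated by its two methyl groups, and it thought that these groups would add a cost where the ends of the dipole approach. The forecaster assumed that counting from the preformed complex would spare part of the price of bringing the molecules together, while the loss of internal freedom should still weigh on the free energy. The forecaster argued that a reaction which trades pi bonds for two sigma bonds should release a great deal of energy, so that the saddle point should come early with both new bonds still long.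

The geometry of the saddle point comes before any energy. The reacting atoms form a ring of five atoms there, and the motion across it belongs to a single imaginary frequency of 277i cm-1. The optimised structure has a C8-C1 distance of 2.24 Å at the transition state. On this carbon-carbon contact, the forecast of 2.20 Å for C8-C1 is 0.04 Å shorter than the calculated value and counts as a hit. The other new contact is found as an N2-C7 distance of 2.62 Å. The forecast of 2.45 Å for N2-C7 is 0.17 Å shorter than the calculated value. For reference, the finished ring shows a C8-C1 distance of 1.51 Å at the product end of the path and an N2-C7 distance of 1.48 Å.

How far have the bonds come at that point? A convention is needed here: the bond orders are of Wiberg's kind, in the IAO basis and the charges are IAO charges, at B3LYP-D3(BJ)/def2-SVP. In these terms C8-C1 has covered 26% of the way to its product bond order at the transition state, and N2-C7 has covered 16% of the way to its product bond order. On average the two forming bonds stand at 21% of their change in bond order. Regarding the place of the saddle point on the coordinate, the blind forecast that the transition state would be early holds: the transition state is early.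

The height of the barrier remains. Throughout what follows, energies are given in free energy (harmonic, 1 M) at PBE0-D3(BJ)/def2-TZVP//B3LYP-D3(BJ)/def2-SVP in the gas phase, unless something else is named, and a barrier is counted from the complex of the two partners. The choice of functional and basis set leaves its mark: on the geometries optimised at B3LYP-D3(BJ)/def2-SVP, the saddle point's and those of the minima on both sides, the barrier in free energy (harmonic, 1 M) above the complex of the two partners in the gas phase comes to 11.5 kcal/mol at B3LYP-D3(BJ)/def2-SVP, 15.6 kcal/mol at M06-2X/def2-TZVP, 10.9 kcal/mol at PBE0-D3(BJ)/def2-SVP, 15.1 kcal/mol at ωB97X-D/def2-TZVP and 11.5 kcal/mol at PBE0-D3(BJ)/def2-TZVP. At the far end of the path the computation arrives at a reaction energy in free energy (harmonic, 1 M) between the minima at the two ends of the path at PBE0-D3(BJ)/def2-TZVP//B3LYP-D3(BJ)/def2-SVP in the gas phase that comes to -60.3 kcal/mol. The climb itself comes out as a barrier of 11.5 kcal/mol in free energy (harmonic, 1 M) above the complex of the two partners at PBE0-D3(BJ)/def2-TZVP//B3LYP-D3(BJ)/def2-SVP in the gas phase. Set against that value, the blind forecast of 22.0 kcal/mol for the barrier in free energy (harmonic, 1 M) above the complex of the two partners at PBE0-D3(BJ)/def2-TZVP//B3LYP-D3(BJ)/def2-SVP in the gas phase lies 10.5 kcal/mol over the calculated value.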